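Which groups sit on or next to the reacting atoms? The reaction as drawn is `N#Cc1ccc(C[CH2:7][C:5](=O)[CH:6]=[N+:2]=[N-:1])cc1>>N#Cc1ccc(C[CH2:7][CH:6]=[C:5]=O)cc1.[N:2]#[N:1]`. The step drawn here, read from left to right, is a Wolff rearrangement.

What does the reactant hold at those atoms? A carbonyl group stands at C5. That carbon bears its oxygen, the methylene carbon C7 and the diazo carbon C6. C6 bears one hydrogen and the diazo group, in which N2 has the formal positive charge and the terminal N1 the formal negative charge.

What lies beyond C7? A second methylene group joins C7 to a benzene ring of six carbons. A cyano group stands para to that chain on the ring. The ring, the cyano group and the second methylene group keep all their bonds on both sides of the reaction.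

Which bonds break? Two do. C7-C5 is a single bond as drawn and C6-N2 a double bond as drawn, and both are lost.

Which bond forms? One does: C7-C6 is the new bond, and it ties the methylene carbon to the former diazo carbon.

What becomes of the remaining bonds between reacting atoms? C5-C6 rises to a double bond, and with the carbon-oxygen double bond at C5 this makes the ketene `N#Cc1ccc(C[CH2:7][CH:6]=[C:5]=O)cc1`. Read from the ring, its chain now runs through the second methylene group, C7, C6 and C5. N2-N1 rises to a triple bond in dinitrogen, `N#N`, a separate molecule.

Counted from the reactant at its lowest located minimum: electronic energies, gas phase, geometries from B3LYP-D3(BJ)/def2-SVP throughout.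

-4.0 kcal/mol: by so much this step's barrier moves from M06-2X/def2-TZVP, 37.5 kcal/mol, to ωB97M-V/def2-TZVP, 33.5 kcal/mol. That move has a median of -4.0 kcal/mol in its class (101 steps computed alike) and runs from -4.3 kcal/mol to -3.7 kcal/mol in eight of ten: this step lies inside that span. What to allow for on a next step of this class computed alike: 0.3 kcal/mol around the barrier at M06-2X/def2-TZVP with the class's median added, as in eight of ten or more of these steps. On this step itself 37.5 kcal/mol with the median added gives 33.5 kcal/mol, 0.0 kcal/mol from the 33.5 kcal/mol at ωB97M-V/def2-TZVP: within that allowance; taken as it is, the barrier at M06-2X/def2-TZVP misses that at ωB97M-V/def2-TZVP by 4.0 kcal/mol; this step is one of the 101 steps counted.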